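What has to happen to the bonds in `C[C:7]1=[CH:6][C:8](=O)[C@@:2]1(C)c1ccncc1>>C/[C:7]([CH:6]=[C:8]=O)=[C:2](\C)c1ccncc1`, and how high is the barrier on the way?

Start with the bonds. C8-C2 breaks, and it is the one bond that is lost outright. C6-C7 drops to a single bond. C7-C2 rises to a double bond. C8-C6 rises to a double bond.

Now see what those labels stand for. The reactant is a cyclobutenone, a four-membered ring. Walk round it from C2: C2 is joined to C7, C7 is double-bonded to C6, C6 is joined by a single bond to C8, and C8 carries the carbonyl oxygen and closes back onto C2. C7 bears a methyl group and C6 bears one hydrogen. C2 is the saturated ring carbon. It holds C7, C8, a methyl group and a pyridine ring attached through the carbon opposite the nitrogen. Those are four different groups, so C2 is a stereocentre.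

Cut the ring at C8-C2 and count valences. C2 has lost a neighbour and needs a second bond to C7. C7 then has room for one bond to C6. C6 needs a second bond to C8, and C8, which keeps its double bond to oxygen, ends up with two double bonds. That is the ketene group of the product, an open chain. C7 carries the ketene arm and a methyl group, and C2 carries its methyl group and the pyridine ring. As drawn, the two methyl groups stand on the same side of the double bond between C7 and C2. C2 is no stereocentre in the product. The pyridine ring and the methyl groups stay as they were.

So one ring bond goes and three others change their order. How high is the saddle point between these two structures?

No structure was relaxed in a solvent: each number there rests on single points at the gas-phase geometries and is set against the gas phase; energies are electronic, at B3LYP-D3(BJ)/def2-SVP, the barrier counted from the minimum at the reactant end of the path; 0.5 kcal/mol or less counts as about the same. The calculation gives this ring opening a barrier of 24.6 kcal/mol in the gas phase. Acetonitrile raises the barrier by 0.7 kcal/mol in the conductor-like model and raises it by 0.8 kcal/mol in SMD. Toluene raises the barrier by 0.4 kcal/mol in the conductor-like model and raises it by 0.6 kcal/mol in SMD: the first counts as about the same as in the gas phase. Between the two solvents in the conductor-like model the barrier differs by 0.3 kcal/mol, which counts as about the same. By charge is meant the IAO charge. The labelled atoms are the carbons C2, C6, C7 and C8 of the drawn ring, and at them C8-C2 breaks, C6-C7 drops to a single bond, C7-C2 rises to a double bond and C8-C6 rises to a double bond. Signs aside, the labelled atoms bear 0.15 e more charge at the transition state than at the reactant end of the path. Take 100 steps computed alike whose labelled atoms bear over 0.10 e more charge, signs aside, at the transition state: acetonitrile in the conductor-like model lowers the barrier in 64 of them, leaves it about the same in 20 and raises it in 16; this step is among the 16 with the higher barrier; in SMD acetonitrile raises this step's barrier.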